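`O=[C:6]1[CH2:1][C:3](c2ccncc2)=[C:2](Cl)[CH2:4][O:5]1`

A chlorine atom sits on C2 and a pyridyl ring on C3, the two carbons of the double bond in the six-membered ring of `O=[C:6]1[CH2:1][C:3](c2ccncc2)=[C:2](Cl)[CH2:4][O:5]1`. C2 is joined to the methylene carbon C4, which carries the ring oxygen O5. C3 is joined to the methylene carbon C1, which is bonded to the carbonyl carbon C6, and O5 and C6 close the ring. The step as drawn is `O=[C:6]1[CH2:1][C:3](c2ccncc2)=[C:2](Cl)[CH2:4][O:5]1>>O=[C:6]=[O:5].Cl[C:2]([C:3](c1ccncc1)=[CH2:1])=[CH2:4]`.

The step drawn here, read from left to right, is a retro-hetero-Diels-Alder loss of carbon dioxide from a 3,6-dihydro-2-pyranone to a diene.

Reading the drawing, two bonds break, C1-C6 and C4-O5. C1-C3 rises to a double bond, C2-C4 rises to a double bond, O5-C6 rises to a double bond, and C3-C2 drops to a single bond. C6 and O5 leave as carbon dioxide, `O=C=O`, and the other four ring carbons remain in the diene `[CH2:4]=[C:2](Cl)[C:3](=[CH2:1])c1ccncc1`, with the chlorine on C2 and the pyridyl ring on C3.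

From the structures one would expect the electrons to flow around the ring in a single cyclic motion of six electrons. The forecaster reasoned that a stepwise cleavage would leave a diradical or a zwitterion with little to hold it. It concluded that no intermediate should form and that one transition state would be reached in one stage. Even so, the path was expected to be asynchronous. The forecaster judged C4-O5 to be the more polar and the weaker of the two breaking bonds. It reasoned that lengthening C4-O5 would build allylic cation character across C4, C2 and C3, and that the chlorine and the pyridyl ring would support this, a premise that is probably mistaken for the chlorine, which sits on the middle carbon of the allyl unit and mainly withdraws electrons there. O5 was expected to carry the negative charge comfortably. The forecaster argued that C1-C6 would gain no such help and would break later. The forecaster reasoned that strong single bonds would have to stretch before the conjugation of the diene paid back the cost. It thought that the pyridyl and chlorine substituents should lower the barrier somewhat by stabilizing the developing diene and, on its earlier premise about these two groups, the partial charges. The forecaster assumed a reaction close to thermoneutral and concluded that the transition state should be central.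

The path itself can now be followed from the reactant end. Throughout what follows, energies are given in electronic energy at B3LYP-D3(BJ)/def2-SVP in the gas phase, unless something else is named, and a barrier is counted from the minimum at the reactant end of the path. Here, by bond order is meant the Wiberg bond order in the IAO basis. Two distances tell the course of the step, C1-C6 and C4-O5, each with its bond order.

At 25% of the stretch of the path in which the bonds change the electronic energy at B3LYP-D3(BJ)/def2-SVP in the gas phase is 31.9 kcal/mol above the minimum at the reactant end of the path, with C1-C6 at 1.57 Å (bond order 0.89), C4-O5 at 1.89 Å (0.68).

Where on this stretch does the transition state stand? The transition state lies at 52% of the stretch of the path in which the bonds change. The blind forecast that the transition state would be central holds: judged by how far the bond changes have come, the transition state is central.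

The height of that transition state is the next question. The calculation gives a barrier in electronic energy above the minimum at the reactant end of the path at B3LYP-D3(BJ)/def2-SVP in the gas phase that comes to 43.5 kcal/mol. Beside it stands a barrier in electronic energy above the minimum at the reactant end of the path at ωB97M-V/def2-TZVP//B3LYP-D3(BJ)/def2-SVP in the gas phase that comes to 48.7 kcal/mol. The blind forecast of 38.0 kcal/mol for the barrier in electronic energy above the minimum at the reactant end of the path at B3LYP-D3(BJ)/def2-SVP in the gas phase lies 5.5 kcal/mol under the calculated value.

For the shape of the profile, the blind forecast that the path would run in one stage holds: the path has a single stage.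

Do the two bonds change together or one after the other? C4-O5 is half changed at 41% of the stretch of the path in which the bonds change, while C1-C6 is half changed at 60% of that stretch. At the transition state, C4-O5 is further along than C1-C6. As to the sequence, the blind forecast that C4-O5 would change before C1-C6 along the path holds: along the path C1-C6 lags behind C4-O5.

The next place to look is beyond the transition state, at the same two distances and bond orders.

At 99% of the stretch of the path in which the bonds change the electronic energy at B3LYP-D3(BJ)/def2-SVP in the gas phase is 20.4 kcal/mol above the minimum at the reactant end of the path, with C1-C6 at 2.35 Å (bond order 0.08), C4-O5 at 2.48 Å (0.02). At 99% of that stretch the path is not yet at its end: the energy there lies 22.1 kcal/mol above the minimum at the product end of the path. For the whole step the calculation finds a reaction energy in electronic energy between the minima at the two ends of the path at B3LYP-D3(BJ)/def2-SVP in the gas phase that comes to -1.7 kcal/mol.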